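Start with what you can read off the drawing. The dipole is the same in both cases, `C/[N+:9]([CH2-:4])=[CH:8]/[C:5](C)=O`: C4 is a bare methylene end with the formal minus charge, N9 carries the formal plus charge and a methyl group, and C8 is double-bonded to N9 and carries the ketone carbon C5. Here is the cyanomethyl case as drawn: `C/[N+:9]([CH2-:4])=[CH:8]/[C:5](C)=O.N#CC[CH:2]=[CH2:6]>>C[N:9]1[CH2:4][C@H:2](CC#N)[CH2:6][C@@H:8]1[C:5](C)=O`. And here is the nitro case: `C/[N+:9]([CH2-:4])=[CH:8]/[C:5](C)=O.O=[N+]([O-])[CH:2]=[CH2:6]>>C[N:9]1[CH2:4][C@H:2]([N+](=O)[O-])[CH2:6][C@@H:8]1[C:5](C)=O`. What must happen? In each case C8-C6 forms, C4-C2 forms and both C6-C2 and C8-N9 drop to single bonds, so a ring closes through N9. What differs? Only the group on C2. That atom gains a bond, and the nitro group sits directly on it. In the cyanomethyl member a methylene stands between C2 and the cyano group.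

What would you guess from the structures alone? The forecaster reasoned that this dipole would seek out an electron-deficient alkene. It reasoned that a cyano group behind a methylene would reach the alkene only inductively. The nitro group on C2 should strongly lower the empty orbital of the alkene. The forecaster concluded that the nitro member would have the lower barrier, and it guessed a figure for the gap between the two.

Now the barriers. Energies are given in electronic energy at ωB97M-V/def2-TZVP//B3LYP-D3(BJ)/def2-SVP in the gas phase and a barrier is counted from the separated molecules, unless something else is named. Each member's transition state is the exo one; the endo paths are not compared here. The blind forecast that the nitro member would have the lower barrier holds: the barrier in electronic energy above the separated molecules at ωB97M-V/def2-TZVP//B3LYP-D3(BJ)/def2-SVP in the gas phase for the cyanomethyl member, 4.0 kcal/mol, is higher than that for the nitro member, -0.5 kcal/mol. How wide is the gap? The barrier in electronic energy above the separated molecules at ωB97M-V/def2-TZVP//B3LYP-D3(BJ)/def2-SVP in the gas phase of the cyanomethyl member lies 4.5 kcal/mol above that of the nitro member. The blind forecast of 8.0 kcal/mol for the gap by which the nitro member would lie below the other, both barriers taken in electronic energy above the separated molecules at ωB97M-V/def2-TZVP//B3LYP-D3(BJ)/def2-SVP in the gas phase, came out 3.5 kcal/mol too large.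

Now go to the transition states. The group stands on C2. The bond to ask about next is C4-C2, and then C8-C6 at the other end of the alkene. How far has each come, what charge sits on the four reacting carbons, and how evenly do the two bonds change? The charges are IAO charges and the bond orders are of Wiberg's kind, in the IAO basis, at B3LYP-D3(BJ)/def2-SVP. The transition state is early in both members. The two members are about the same in the mean share of their change in bond order that the two forming bonds have made, the charge on C8, the charge on C4, the charge on C6, the charge on C2 and the synchronicity, all at the transition state.

Where does each step end? The reaction energy in electronic energy between the separate, relaxed molecules of the two sides at ωB97M-V/def2-TZVP//B3LYP-D3(BJ)/def2-SVP in the gas phase for the nitro member, -60.9 kcal/mol, is lower than that for the cyanomethyl member, -57.9 kcal/mol.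

And the barriers from the geometry step? The barrier in electronic energy above the separated molecules at B3LYP-D3(BJ)/def2-SVP in the gas phase for the cyanomethyl member, -0.2 kcal/mol, is higher than that for the nitro member, -4.7 kcal/mol.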